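A bromine atom and a trifluoromethyl group are the substituents that stand out on the two partners in `BrC=[C:1]=[O:4].O=[C:2]=[CH:9]C(F)(F)F>>O=[C:2]1[O:4]/[C:1](=C\Br)[C@@H:9]1C(F)(F)F`. As drawn, from left to right, this step is a [2+2] cycloaddition of two ketenes to a 4-alkylidene beta-lactone (the diketene type).

The left-hand molecule, `BrC=[C:1]=[O:4]`, is bromoketene. Its central ketene carbon, C1, is doubly bonded to O4 on one side and, on the other, to an unlabelled carbon that bears one hydrogen and the bromine. The bromine therefore stands one atom away from C1. The right-hand molecule, `O=[C:2]=[CH:9]C(F)(F)F`, is trifluoromethylketene. Its central ketene carbon, C2, is doubly bonded to an unlabelled oxygen on one side and to C9 on the other. C9 bears one hydrogen and the trifluoromethyl group, which places that group directly on a reacting atom.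

Two bonds form, and each of them joins one ketene to the other. C9-C1 forms between the substituted end of trifluoromethylketene and the central carbon of bromoketene. C2-O4 forms between the central carbon of trifluoromethylketene and the oxygen of bromoketene. C9-C2 drops to a single bond. C1-O4 drops to a single bond. Bromoketene thus reacts across its carbon-oxygen double bond and trifluoromethylketene across its carbon-carbon double bond. The double bond from C2 to its unlabelled oxygen and the double bond from C1 to the bromine-bearing carbon are drawn on both sides of the arrow.

The product, `O=[C:2]1[O:4]/[C:1](=C\Br)[C@@H:9]1C(F)(F)F`, contains a new four-membered ring. In it, C2 is a carbonyl carbon that now bears O4, C1 bears the exocyclic bromomethylidene unit, and C9 is a stereocentre.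

The geometries come from B3LYP-D3(BJ)/def2-SVP; the barriers, electronic energies in the gas phase, count from the separated molecules. At B3LYP-D3(BJ)/def2-SVP this step's barrier is 20.1 kcal/mol, at B3LYP-D3(BJ)/def2-TZVP 22.5 kcal/mol: a move by +2.4 kcal/mol. Eight of ten of the 266 steps of its class computed alike show a move between +1.2 kcal/mol and +3.4 kcal/mol, with a median of +2.5 kcal/mol: this step lies inside that span. In eight of ten or more of these steps the class's median, added to the barrier at B3LYP-D3(BJ)/def2-SVP, gave the barrier at B3LYP-D3(BJ)/def2-TZVP to within 1.3 kcal/mol: on a next step of the class computed alike allow for that much. For this step the sum is 22.6 kcal/mol and the barrier at B3LYP-D3(BJ)/def2-TZVP 22.5 kcal/mol: 0.1 kcal/mol apart, within the allowance.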